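Looking at `CC(C)[N@H+:8]([O-:3])[CH3:2]>>CC(C)[NH:8][O:3][CH3:2]`, C2-O3 has to be made and C2-N8 has to be broken: how high is the barrier of that step?

What changes in this step is this: a carbon-oxygen bond forms and a carbon-nitrogen bond breaks; the class of this step holds steps that start from one molecule, taken from a public data set and computed anew, that share one pattern of such changes with it. Of a structure only the changing bonds, and which of them have an atom in common, decide on membership; 10 non-hydrogen atoms is the largest member's size.

Let us take the drawing slowly. The reactant is an amine oxide with six non-hydrogen atoms. Its nitrogen, N8, carries four substituents: a hydrogen, an isopropyl group, the methyl carbon C2 and the oxygen O3. N8 is drawn with a formal positive charge and O3 with a formal negative charge, and the molecule as a whole is neutral. The four substituents on N8 are all different, and the drawing gives that nitrogen a defined configuration. O3 has N8 as its one bonded neighbour. C2 bears three hydrogens, and N8 is the one non-hydrogen atom bonded to it. Now look at where the two changing bonds meet: C2 is the atom they have in common, and its two partners, N8 and O3, are bonded to each other. The product, an isomer of the reactant, has C2-O3 as its new bond, and that gives the nitrogen a methoxy group. O3 now bears C2 and N8 and has no formal charge. N8 now bears a hydrogen, the isopropyl group and O3, also with no formal charge, and the drawing marks no configuration there.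

Both barriers count from the minimum at the reactant end of the path, at B3LYP-D3(BJ)/def2-SVP, with geometries and harmonic frequencies of that level, as an ideal gas at 298.15 K and 1 atm; in this class one molecule passes through the saddle point. To reach a free energy of activation the electronic barrier is corrected for zero-point energy, for thermal enthalpy and, through minus the temperature times its change, for entropy. This step's barrier: 61.2 kcal/mol in electronic energy, 58.5 kcal/mol in free energy; the correction is -2.7 kcal/mol. By itself the entropy term is -0.4 kcal/mol: on one molecule's way to the saddle point, translation and nearly all rotation stay as they were. Counted over 137 of the class's steps, the correction has a median of -2.3 kcal/mol; the middle four fifths reach from -3.4 kcal/mol to -0.6 kcal/mol; the step told here lies inside that range. On a further step of the class take 2.3 kcal/mol off the electronic barrier and keep a margin of 1.7 kcal/mol: that held in at least four of five counted steps. Checked on this step itself: 58.9 kcal/mol from the rule, 58.5 kcal/mol from the calculation, a distance of 0.4 kcal/mol, inside the margin.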